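In the substrate `c1cc(n(c1)Nc1ccncc1)[CH:9]=[O:8]` the aldehyde carbon C9, double-bonded to O8, stands on a pyrrole ring, on the carbon next to the ring nitrogen; that ring nitrogen carries an amine nitrogen, which joins a pyridine ring. In the cyclohexanone proline enamine `O=C([C@@H]1CCC[N:6]1[C:10]1CCCC[CH:4]=1)[OH:2]` the ring nitrogen N6 is bonded to C10, C10 is double-bonded to C4 inside a cyclohexene ring, and the carboxylic acid group, whose O2 bears H2, stands on the ring carbon next to N6. The product is `C([C@@H]1CCC/[N+:6]1=[C:10]1\CCCC[C@@H:4]1[C@H:9](c1cccn1Nc1ccncc1)[OH:8])([O-:2])=O`. Between the two sides C9-C4 forms, O8-H2 forms and H2-O2 breaks. C10-C4 becomes a single bond, N6-C10 becomes a double bond and O8-C9 becomes a single bond. In the product N6 carries a positive formal charge and O2 a negative one. What happens here is an addition of a proline enamine to an aldehyde.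

How high is the barrier of this step? In which kind of energy is it quoted, and from where is it counted? Throughout, gas-phase electronic energy is meant, counted from the isolated molecules, except where stated. Behind the energies and coordinates stands a neural network potential named OrbMol v2. The calculation gives the step a 4.5 kcal/mol barrier in electronic energy above the separate molecules. The path was traced from a single initial conformer.

What does the kind of energy do to this figure? In the treatment of low modes after Grimme, the entropy of each vibration lies between that of a harmonic oscillator and that of a free rotor, closer to the rotor the softer the vibration, while zero-point energy and enthalpy stay harmonic. On the scale of free energy (1 atm, 298 K, low modes after Grimme), the barrier counted from the separated molecules stands 16.2 kcal/mol above its value in electronic energy. The step then carries a 20.7 kcal/mol barrier in free energy above the separate molecules.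

The other zero of the count is the minimum that the two partners form together. The electronic barrier is 12.7 kcal/mol higher from the complex of the two partners than from the separate molecules. The step then shows a 17.2 kcal/mol barrier in electronic energy above the complex of the two partners. Beside it stands an 18.4 kcal/mol barrier in free energy above the complex of the two partners.

Where does the step lead? The calculation finds a reaction energy that comes to 1.1 kcal/mol in electronic energy from the first minimum to the last (from the complex, not from the isolated molecules). The potential imitates ωB97M-V/def2-TZVPD. One shift fitted to DFT on like steps lowered the energy of the saddle point by three tenths of a kcal/mol. Zero-point energy is not part of the electronic energies, while a hydrogen moves in this step.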